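`COC(=O)[C:4](/[CH:6]=[N:9]/c1ccccc1OC)=[N+:3]=[N-:1]`

A methyl ester and a diazo group share C4, and C4 also carries the imine carbon C6, in `COC(=O)[C:4](/[CH:6]=[N:9]/c1ccccc1OC)=[N+:3]=[N-:1]>>COC(=O)[c:4]1[cH:6][n:9](-c2ccccc2OC)[n:1][n:3]1`.

The step drawn here, read from left to right, is a ring closure of an alpha-diazoimine to a 1,2,3-triazole.

What is the molecule on the left? Its reacting atoms form an open chain in the order N9, C6, C4, N3, N1. C4 has three partners: the carbonyl carbon of the ester, the diazo nitrogen N3 and C6. The diazo group ends in N1, with a formal plus charge on N3 and a formal minus charge on N1. C6 bears one hydrogen and is doubly bonded to N9. N9 carries a benzene ring, and that ring has a methoxy group on the carbon next to the one bonded to N9.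

What is the molecule on the right? It is a triazole, a ring of five atoms, three of them nitrogen and two of them carbon, and it bears no formal charges. N9 now has three partners: C6, N1 and the benzene ring. N1, with one partner on the left, has two on the right.

Which bonds are new, and which are gone? N9-N1 forms and closes the ring, and it is the one new bond on the product side. No pair of atoms bonded on the left is parted on the right. With the ring written out in single and double bonds, N9-C6 and C4-N3 each drop to a single bond and C6-C4 rises to a double bond.

Both levels are run on one set of geometries, from B3LYP-D3(BJ)/def2-SVP; by reaction energy is meant the difference between the reactant and the product, each at its lowest located minimum; electronic energies in the gas phase are used throughout.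

The reaction energy of this step is -17.4 kcal/mol at M06-2X/def2-TZVP, -20.3 kcal/mol at ωB97M-V/def2-TZVP: the reaction energy shifts by -2.9 kcal/mol.

Within the class, over 92 counted steps, the shift has its median at -2.4 kcal/mol; -2.9 kcal/mol to -1.8 kcal/mol holds eight of ten; this step is among those counted and lies at the lower end of that span.

For a further step in this class, take 2.4 kcal/mol off its reaction energy at M06-2X/def2-TZVP to estimate the one at ωB97M-V/def2-TZVP, usually to within 0.6 kcal/mol (how far the span above reaches from its median); the margin tells how well the one level can stand in for the other in this class, not how accurate either is.

Worked on this step, -17.4 kcal/mol less 2.4 kcal/mol makes -19.8 kcal/mol; at ωB97M-V/def2-TZVP the calculation gives -20.3 kcal/mol, 0.5 kcal/mol away, inside the margin.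

How often such an estimate holds was counted on some computed cases of the class; for further cases it may hold less often.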